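`[cH:10]1c(Br)cc[c:3]([c:7]1-[c:4]1[n:9](cn[cH:1]1)[CH2:5]CNc1c2ccccc2ccc1)[OH:6]`

We begin with a bromophenol ring and an imidazole, joined by the single bond C7-C4, with a side chain on N9 running out to a naphthylamine, and C7-C4 is the bond we watch: `[cH:10]1c(Br)cc[c:3]([c:7]1-[c:4]1[n:9](cn[cH:1]1)[CH2:5]CNc1c2ccccc2ccc1)[OH:6]`

No bond forms or breaks: this is the passage of two linked aromatic rings through a common plane. Of the four atoms beside the axis, C10 bears a hydrogen, C3 bears a hydroxy group, C1 bears a hydrogen and N9 bears a methylene carbon. Going through the plane brings C3 past C1 and C10 past N9. The passage with C3 facing N9 was not computed. We put the forecast on the board before we look at any calculated result. Both geometries and energies come from OrbMol v2 (a neural network potential).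

The forecaster judged this passage the easier way through the plane, because the hydroxyl side met only the hydrogen on C1 while the alkyl group on N9 met only H10. In that flat form the main strain seemed to be H10 pressing on the methylene carbon and its hydrogens, with a lesser contact between O6 and H1 that might be neutral or mildly attractive, given the polarised C1-H1 bond. The wide outer angles of the imidazole spread these contacts, and regained overlap between the rings repaid part of the cost, so the strain looked moderate. The hydroxyl could not reach the free imidazole nitrogen, which lay too far off. At the twisted start, however, it might lean towards the imidazole π cloud or the side chain, and losing that contact on flattening would add a little to the barrier. The forecaster therefore settled on a start turned well out of plane, driven by the alkyl group on N9, and on a barrier of moderate height.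

The potential stands in for ωB97M-V in def2-TZVPD. Now we read the energies off the path. Gas-phase electronic energy is meant, counted from the starting minimum, unless noted. The path passes through a saddle point 6.3 kcal/mol above the start in electronic energy. The barrier is that of a single starting conformer. For the barrier in electronic energy the guess came to 5.0 kcal/mol, 1.3 kcal/mol too low. Beside that we write 7.6 kcal/mol as the free energy of activation at 298 K (low modes after Grimme). The end lies 4.0 kcal/mol above the start in electronic energy, and in free energy at 298 K, end minus start is 3.9 kcal/mol. The board also carries a return barrier of 2.3 kcal/mol in electronic energy.

We turn to the geometry along the path. At the top of the barrier the twist of one ring against the other comes to 11°; it is about 45° in the starting form and about 45° in the final form. The forecast of 55° for the twist at the start was about 10° too wide. At the top of the barrier the torsion C3-C7-C4-N9 comes to -170°. C7-C4 is 1.47 Å at all three points. The angle C3-C7-C4 passes from 120° in the starting form to 121° at the top of the barrier and to 120° in the final form. Where C3 passes C1, O6···H1 closes to 2.20 Å at the top of the barrier. On the edge where C10 faces N9, the closest contact at the top of the barrier is H10···H5 at 1.83 Å.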